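`C=[CH:9]/[C:2](C)=[NH+:5]\[CH2-:1]`

Let us take this hydrogen shift one bond at a time. C1-H9 forms and C9-H9 breaks; those are the two events you have to keep in view. The starting molecule is `C=[CH:9]/[C:2](C)=[NH+:5]\[CH2-:1]`, and what you end up with is `C=[C:9]=[C:2](C)[NH:5][CH3:1]`.

Read the drawing of the starting molecule with me. C1 is a methylene end that carries the formal negative charge. It is bonded to N5, which carries the formal positive charge and is doubly bonded to C2. C2 holds a methyl group and is singly bonded to C9. C9 bears H9 and is also one end of a terminal double bond. Now the product. The former H9 stands on C1, so C1 has become a methyl group on a neutral nitrogen. C2-N5 drops to a single bond, and C2-C9 rises to a double bond, so C9 now has a double bond on each side. The formal charges are gone.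

What do you want to know about such a transfer? Three things. Where along the path does the transition state lie? Does the hydrogen leave C9 and arrive at C1 in one motion or in two? And how high is the barrier?

Two conventions come ahead of any number: bond orders are Wiberg bond orders in the IAO basis, and unless something else is named, an energy here is an electronic energy at B3LYP-D3(BJ)/def2-SVP in the gas phase, and a barrier is counted from the minimum at the reactant end of the path.

Begin at the reactant end and look at where H9 stands between its two carbons: 1% into the stretch of the path in which the bonds change, the electronic energy at B3LYP-D3(BJ)/def2-SVP in the gas phase stands at 9.0 kcal/mol above the minimum at the reactant end of the path; C1-H9 is 2.24 Å long (bond order 0.05), C9-H9 is 1.11 Å long (0.89).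

Next, the saddle point. Where is it? In the calculation, the transition state comes at 58% of the stretch of the path in which the bonds change. On the position, judged by how far the bond changes have come, the transition state is central.

How do the two bonds to hydrogen compare there? The computed bond orders say that at the transition state, C9-H9 and C1-H9 are about equally far along. You can also ask for the midpoint of each bond's change: C1-H9 is half changed at 59% of the stretch of the path in which the bonds change, and C9-H9 is half changed at 59% of that stretch.

Is there any pause along the way? As for the profile, the path runs in one stage.

Now the height. The top of this path stands at a barrier of 25.2 kcal/mol in electronic energy above the minimum at the reactant end of the path at B3LYP-D3(BJ)/def2-SVP in the gas phase. Right beside it you can set the single-point result on the same geometries, which is a barrier of 22.8 kcal/mol in electronic energy above the minimum at the reactant end of the path at ωB97M-V/def2-TZVP//B3LYP-D3(BJ)/def2-SVP in the gas phase.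

Finally, walk on to the product end and look once again at H9 and its two carbons. Which carbon holds it now, and where does the energy stand? Here is the answer: 99% into the stretch of the path in which the bonds change, the electronic energy at B3LYP-D3(BJ)/def2-SVP in the gas phase stands at 4.5 kcal/mol above the minimum at the reactant end of the path; C1-H9 is 1.11 Å long (bond order 0.89), C9-H9 is 2.03 Å long (0.05).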